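`CC(C)C[C:9]1=[CH:3][CH2:8][C:6](=O)[O:4][C@H:2]1C`

Bonds to make and break: C8-C6 and C2-O4 break, no bond forms between atoms that were apart, and the other four changes are changes of order. C8-C3 rises to a double bond, C9-C2 rises to a double bond, O4-C6 rises to a double bond, and C3-C9 drops to a single bond. The whole step as drawn, for reference: `CC(C)C[C:9]1=[CH:3][CH2:8][C:6](=O)[O:4][C@H:2]1C>>CC(C)C/[C:9]([CH:3]=[CH2:8])=[CH:2]/C.O=[C:6]=[O:4]`.

The starting material is `CC(C)C[C:9]1=[CH:3][CH2:8][C:6](=O)[O:4][C@H:2]1C`, a cyclic ester with one six-membered ring. Going round the ring: C9, C3, C8, C6, O4, C2, and back to C9. C9 and C3 are the two alkene carbons of the ring. C8 is a ring methylene, sitting between C3 and the carbonyl carbon C6. C6 carries the exocyclic carbonyl oxygen and is also bonded to the ring oxygen O4. O4 is bonded to C2, the one stereocentre of the ring, and C2 bears a hydrogen and a methyl group. C9 bears an isobutyl group, joined through that group's methylene. C3 has one hydrogen and C8 has two. So the two carbon substituents stand on neighbouring ring atoms, C9 and C2, and the other ring carbons carry none.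

Two molecules come out. One is carbon dioxide, `O=[C:6]=[O:4]`, made up of C6, O4 and the old carbonyl oxygen. The other is the diene `[CH2:8]=[CH:3]/[C:9](=[CH:2]\C)CC(C)C`, which holds the four remaining ring atoms as an open chain: C8, C3, C9, C2. C8 is its methylene end, and C3 still has its one hydrogen. The isobutyl group stays on C9, an inner carbon of the diene. The methyl group and the hydrogen stay on C2, the other end of the chain, so C2 is no longer a stereocentre. The double bond at C2 is drawn with a defined geometry.

For this reaction's class there is a card, counted over 55 reactions that we computed ourselves; as drawn, each is a retro-hetero-Diels-Alder loss of carbon dioxide from a 3,6-dihydro-2-pyranone to a diene, and each has a path that joins its two ends; all of them are computed here along the path that forms the new stereogenic double bond in the (Z) form, and start from a 3,6-dihydro-2-pyranone with groups at position 6 and on the double bond. The level is ωB97M-V/def2-TZVP//B3LYP-D3(BJ)/def2-SVP in the gas phase, the energies are electronic, and a barrier counts from the minimum at the reactant end of the path. From 42.1 kcal/mol to 50.2 kcal/mol run the middle eight tenths of the card's barriers; the median of all is 46.4 kcal/mol. The card's test on itself: each member is left out in turn and given the median of the others; the mean absolute error is 2.9 kcal/mol, and 31% of the estimates lie within two kcal/mol. Left out in its turn, this reaction is given 46.4 kcal/mol. Computed for this reaction itself, the barrier is 49.5 kcal/mol. Against the card's middle eight tenths this barrier lies inside the span. The estimate came out 3.1 kcal/mol too low, a miss about as large as the card's mean error of 2.9 kcal/mol. At the saddle point, for C8-C6 the card's middle eight tenths run from 1.72 Å to 1.79 Å, the card's estimate is 1.76 Å, the calculated length 1.76 Å; for C2-O4 the card's middle eight tenths run from 2.19 Å to 2.29 Å, the card's estimate is 2.25 Å, the calculated length 2.26 Å. As judged by how far its bonds have changed, the saddle point is central.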